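A: On seeing the structures, the forecaster thought of a swap of two groups between neighbouring atoms. The reactant is `CN(C)C(C)(C)N(O)O` and the product is `CN(C)N(O)C(C)(C)O`.

B: Give me the labels before anything else.

A: Here is the whole step: `C[N:4](C)[C:1](C)(C)[N:2](O)[OH:9]>>C[N:4](C)[N:2](O)[C:1](C)(C)[OH:9]`. In the reactant, C1 carries two methyl groups and the dimethylamino nitrogen N4. Next to it, N2 carries two hydroxyl groups, and the oxygen of one of them is O9. In the product, N4 is bonded to N2 and O9 is bonded to C1.

B: That makes four changing bonds. Name them.

A: N2-N4 forms. C1-O9 forms. C1-N4 breaks. N2-O9 breaks. The four reacting atoms make a ring of four at the transition state.

B: What did the forecaster make of that ring?

A: The forecaster reasoned that so small a ring would be costly at a tetrahedral carbon and at the hydroxylamine nitrogen. It reasoned that only ordinary sigma bonds are traded, with no pi system that could spread the developing charges. A high barrier was therefore expected.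

B: Did it see anything that would bring the cost down?

A: Somewhat. The forecaster thought the methyl groups on C1 would let that carbon carry partial positive character. The forecaster thought the methyl groups on N4 would make that nitrogen a good donor toward N2. It reasoned that the hydroxyl groups would make N2 electrophilic and the nitrogen-oxygen bond weak. The barrier it guessed was meant to weigh these helps against the cost of the ring.

B: And where did it place the transition state?

A: The forecaster judged the trade of bonds to be roughly even in energy. From that it expected a central transition state. Both N2-O9 and N2-N4 were expected to stand well away from their equilibrium lengths there.

B: Now the saddle point itself. What lengths does the ring have?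

A: The calculation gives 1.82 Å for N2-N4 and 2.17 Å for C1-O9 and 1.75 Å for C1-N4 and 2.26 Å for N2-O9 at the transition state.

B: Lengths of different kinds of bond are awkward to set side by side. Are there bond orders?

A: Yes, with a word on the terms: by bond order is meant the Wiberg bond order in the IAO basis, by charge the IAO charge, at B3LYP-D3(BJ)/def2-SVP on the data set's geometries. For the two forming bonds the calculation finds that the bond order of C1-O9 at the transition state, 0.20, is smaller than that of N2-N4, 0.56. For the two breaking bonds it finds that the bond order of N2-O9 at the transition state, 0.21, is smaller than that of C1-N4, 0.56.

B: How far has each bond come?

A: On the pair at N2: N2-O9 stands at 82% of its change in bond order at the transition state, and N2-N4 stands at 54% of its change in bond order. On the pair at C1: C1-N4 stands at 44% of its change in bond order, and C1-O9 stands at 19% of its change in bond order.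

B: What charge does the migrating oxygen carry, and what charge the carbon that receives it?

A: The calculation puts a charge of -0.84 e on O9 and a charge of 0.33 e on C1.

B: And over all four bonds?

A: The calculation finds that on average the four forming and breaking bonds stand at 50% of their change in bond order.

B: Then the energies. State the convention.

A: It goes like this: unless something else is named, an energy here is an electronic energy at B3LYP-D3/TZVP in the gas phase, and a barrier is counted from the reactant as the data set optimised it on its own. The RGD1 data set gives the energies, at B3LYP-D3/TZVP; ours, on the set's geometries, are the bond orders and charges, at B3LYP-D3(BJ)/def2-SVP; the set assigned the saddle point to this reaction with a trained classifier, and it reports no path followed from it at a DFT level.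

B: How high is the climb?

A: The calculation gives a 63.5 kcal/mol barrier in electronic energy at B3LYP-D3/TZVP in the gas phase (above the reactant as the data set optimised it on its own).

B: And the balance between the two sides?

A: The calculation gives a reaction energy in electronic energy at B3LYP-D3/TZVP in the gas phase (between the molecules of the two sides, each as the data set optimised it on its own) that comes to -23.0 kcal/mol. At this level, the step is more downhill than the roughly even trade that the forecaster expected.

B: The way back, then?

A: For the back reaction the calculation gives an 86.5 kcal/mol reverse barrier in electronic energy at B3LYP-D3/TZVP in the gas phase (above the product as the data set optimised it on its own).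

B: Take the forecast item by item. The position comes up front.

A: On the position: the blind forecast that the transition state would be central holds: the transition state is central.

B: The new bond between the two nitrogens?

A: On its length: the blind forecast of 1.90 Å for N2-N4 at the transition state is 0.08 Å longer than the calculated value and counts as a hit.

B: The nitrogen-oxygen bond that breaks?

A: On its length: the forecast of 1.80 Å for N2-O9 is 0.46 Å shorter than the calculated value.

B: And the barrier?

A: On its height: the blind forecast of 45.0 kcal/mol for the barrier in electronic energy at B3LYP-D3/TZVP in the gas phase (above the reactant as the data set optimised it on its own) lies 18.5 kcal/mol under the calculated value.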